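`C[S:3]Cc1c(F)c(F)c(F)c(F)c1F.C[CH2:8][Br:4]`

Notes to self on a sulfide meeting ethyl bromide. S3 carries a methyl group and a benzylic methylene, and that methylene leads to a six-membered carbon ring with fluorine on five of its positions. C8 is the methylene of an ethyl group, so it has one methyl neighbour, and Br4 is bonded to it. Both partners are neutral as drawn.

The whole step as drawn: `C[S:3]Cc1c(F)c(F)c(F)c(F)c1F.C[CH2:8][Br:4]>>C[S@+:3](Cc1c(F)c(F)c(F)c(F)c1F)[CH2:8]C.[Br-:4]`. As drawn, from left to right, this step is a bimolecular alkylation of a sulfide by an alkyl halide to a sulfonium salt.

Reading the two sides, S3-C8 forms and C8-Br4 breaks. On the right S3 has three carbon neighbours and a formal positive charge, and the bromine stands alone as an anion.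

What should that cost? The forecaster reasoned that the five ring fluorines would pull electron density through the benzylic carbon and make S3 a weaker donor than a plain dialkyl sulfide. A weaker donor should push the barrier upward for attack on a primary bromide. Bromide was expected to be a good leaving group. The forecaster expected the ionic products to lie above the neutral partners in electronic energy. It reasoned that the surrounding medium would leave the charge separation incompletely compensated. The weakened sulfur donor should make the sulfonium less favourable still.

Whenever I quote this barrier I have to say which one I mean, so the convention comes before any energy. What follows is electronic energy at ωB97M-V/def2-TZVP on geometries from B3LYP-D3(BJ)/ma-def2-SVP (with p functions on hydrogen) in a conductor-like polarizable continuum model of acetonitrile wherever nothing else is named, with each barrier counted from the separated molecules; the geometries were optimised in that medium too.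

How high is the saddle point, then? The calculation arrives at an 18.8 kcal/mol barrier in electronic energy above the separated molecules at ωB97M-V/def2-TZVP//B3LYP-D3(BJ)/ma-def2-SVP (with p functions on hydrogen) in a conductor-like polarizable continuum model of acetonitrile. The blind forecast of 24.0 kcal/mol for the barrier in electronic energy above the separated molecules at ωB97M-V/def2-TZVP//B3LYP-D3(BJ)/ma-def2-SVP (with p functions on hydrogen) in a conductor-like polarizable continuum model of acetonitrile came out 5.2 kcal/mol too high.

Now the ladder of energy kinds, starting from that bare electronic figure. Every entry below belongs to one and the same saddle point, quoted differently. Next on the ladder comes an 18.9 kcal/mol barrier in electronic energy with zero-point energy above the separated molecules at ωB97M-V/def2-TZVP//B3LYP-D3(BJ)/ma-def2-SVP (with p functions on hydrogen) in a conductor-like polarizable continuum model of acetonitrile.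

The enthalpy of activation is the heat needed at constant pressure to go from the reactants to the saddle point, with zero-point and thermal energy and the pressure-volume term included at both ends. For that quantity the computed entry is a 19.3 kcal/mol barrier in enthalpy above the separated molecules at ωB97M-V/def2-TZVP//B3LYP-D3(BJ)/ma-def2-SVP (with p functions on hydrogen) in a conductor-like polarizable continuum model of acetonitrile. Free energy brings in a 30.1 kcal/mol barrier in free energy (harmonic, 1 atm) above the separated molecules at ωB97M-V/def2-TZVP//B3LYP-D3(BJ)/ma-def2-SVP (with p functions on hydrogen) in a conductor-like polarizable continuum model of acetonitrile. With low modes after Grimme the entry becomes a 31.7 kcal/mol barrier in free energy (low modes after Grimme, 1 atm) above the separated molecules at ωB97M-V/def2-TZVP//B3LYP-D3(BJ)/ma-def2-SVP (with p functions on hydrogen) in a conductor-like polarizable continuum model of acetonitrile. The last switch is the standard state. On the harmonic side it leaves a 28.2 kcal/mol barrier in free energy (harmonic, 1 M) above the separated molecules at ωB97M-V/def2-TZVP//B3LYP-D3(BJ)/ma-def2-SVP (with p functions on hydrogen) in a conductor-like polarizable continuum model of acetonitrile. With low modes after Grimme the same switch leaves a 29.8 kcal/mol barrier in free energy (low modes after Grimme, 1 M) above the separated molecules at ωB97M-V/def2-TZVP//B3LYP-D3(BJ)/ma-def2-SVP (with p functions on hydrogen) in a conductor-like polarizable continuum model of acetonitrile.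

All of that counts from the two molecules apart. The other zero is the complex that the two partners form. From there the calculation has a 23.8 kcal/mol barrier in electronic energy above the complex of the two partners at ωB97M-V/def2-TZVP//B3LYP-D3(BJ)/ma-def2-SVP (with p functions on hydrogen) in a conductor-like polarizable continuum model of acetonitrile. The harmonic free energy at that zero stands at a 24.7 kcal/mol barrier in free energy (harmonic, 1 atm) above the complex of the two partners at ωB97M-V/def2-TZVP//B3LYP-D3(BJ)/ma-def2-SVP (with p functions on hydrogen) in a conductor-like polarizable continuum model of acetonitrile. With low modes after Grimme this zero carries a 23.9 kcal/mol barrier in free energy (low modes after Grimme, 1 atm) above the complex of the two partners at ωB97M-V/def2-TZVP//B3LYP-D3(BJ)/ma-def2-SVP (with p functions on hydrogen) in a conductor-like polarizable continuum model of acetonitrile.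

How far apart do the two zeros lie? Counted from the complex of the two partners the barrier in electronic energy at B3LYP-D3(BJ)/ma-def2-SVP (with p functions on hydrogen) in a conductor-like polarizable continuum model of acetonitrile is 6.1 kcal/mol higher than counted from the separated molecules. The depth of the complex is no sharp number here: in a double-zeta basis close partners borrow each other's basis functions, and that lowers both the complex and the transition state by a few kcal/mol against the separated molecules.

Where does the step lead? The two sides stand at a -3.2 kcal/mol reaction energy in electronic energy between the separate, relaxed molecules of the two sides at ωB97M-V/def2-TZVP//B3LYP-D3(BJ)/ma-def2-SVP (with p functions on hydrogen) in a conductor-like polarizable continuum model of acetonitrile. The blind forecast of 9.0 kcal/mol for the reaction energy in electronic energy between the separate, relaxed molecules of the two sides at ωB97M-V/def2-TZVP//B3LYP-D3(BJ)/ma-def2-SVP (with p functions on hydrogen) in a conductor-like polarizable continuum model of acetonitrile came out 12.2 kcal/mol too high. The path has a -6.1 kcal/mol reaction energy in electronic energy between the minima at the two ends of the path at ωB97M-V/def2-TZVP//B3LYP-D3(BJ)/ma-def2-SVP (with p functions on hydrogen) in a conductor-like polarizable continuum model of acetonitrile. The step also has a -5.3 kcal/mol reaction energy in electronic energy between the minima at the two ends of the path at B3LYP-D3(BJ)/ma-def2-SVP (with p functions on hydrogen) in a conductor-like polarizable continuum model of acetonitrile.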